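On the left of `N#CC/[CH:5]=[S+:7]/[O-:3].C[C:2]#[C:9]c1ccoc1>>C[C:2]1=[C:9](c2ccoc2)[O:3][S:7][C@H:5]1CC#N`, C5 carries one hydrogen and a methylene group that leads on to the cyano group, and C5 is drawn doubly bonded to S7. S7 bears the formal positive charge, and O3, singly bonded to S7, bears the formal negative charge. In the second molecule, C2 and C9 are the two ends of a triple bond: C2 bears a methyl group, and C9 bears a furan ring, attached through one of the ring carbons. The first molecule thus brings three reacting atoms in a row, C5, S7 and O3, and the second brings two, C2 and C9.

The product as drawn contains a five-membered ring. Going round it, one meets C2, C9, O3, S7 and C5. C2 keeps its methyl group, C9 keeps its furan ring, and C5 keeps its hydrogen and the chain with the cyano group. Two bonds form, C5-C2 and O3-C9, so C5 meets the methyl-bearing C2 and O3 meets the furan-bearing C9. C5-S7 is drawn double on the left and single on the right, C2-C9 is drawn triple on the left and double on the right, and S7-O3 is drawn as a single line on both sides.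

The step drawn here, read from left to right, is a 1,3-dipolar cycloaddition of a sulfine (a thiocarbonyl oxide) to an alkyne.

In what follows, energies are given in electronic energy at B3LYP-D3(BJ)/def2-SVP in the gas phase, unless something else is named, and a barrier is counted from the complex of the two partners, and bond orders are Wiberg bond orders in the IAO basis.

Where does the transition state lie along the path? The transition state lies at 35% of the stretch of the path in which the bonds change. How is that position to be classed? Judged by how far the bond changes have come, the transition state is early. How high does the saddle point stand? The calculation gives a barrier of 20.2 kcal/mol in electronic energy above the complex of the two partners at B3LYP-D3(BJ)/def2-SVP in the gas phase, and beside it stands a barrier of 27.0 kcal/mol in electronic energy above the complex of the two partners at ωB97M-V/def2-TZVP//B3LYP-D3(BJ)/def2-SVP in the gas phase. How many stages does the path pass through? The path has a single stage. Do C5-C2 and O3-C9 change together or one after the other? C5-C2 reaches half of its change at 44% of the stretch of the path in which the bonds change, and O3-C9 reaches half of its change at 59% of that stretch.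

Along the stretch beyond the saddle point, the atoms to look at are C5 and C2, then O3 and C9. 51% into the stretch of the path in which the bonds change, the electronic energy at B3LYP-D3(BJ)/def2-SVP in the gas phase stands at 15.8 kcal/mol above the complex of the two partners; C5-C2 is 1.96 Å long (bond order 0.63), O3-C9 is 2.10 Å long (0.43). The same two pairs, C5 with C2 and O3 with C9, are the ones to read again further along. 98% into that stretch the energy stands at -32.7 kcal/mol; C5-C2 is 1.57 Å long (bond order 0.97), O3-C9 is 1.45 Å long (0.96). At 98% of that stretch the path is not yet at its end: the energy there lies 24.3 kcal/mol above the minimum at the product end of the path. The calculation finds a reaction energy in electronic energy between the minima at the two ends of the path at B3LYP-D3(BJ)/def2-SVP in the gas phase that comes to -57.0 kcal/mol. Oxidised sulfur needs a larger basis than def2-SVP. This step's reaction energy is better taken from ωB97M-V/def2-TZVP, which on the same geometries gives -49.2 kcal/mol.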